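What sits on the reacting atoms, before anything is computed? The step is drawn as `Fc1cc(F)cc(/[N:7]=[CH:9]/[C:3](C(F)(F)F)=[N+:4]=[N-:5])c1>>Fc1cc(F)cc(-[n:7]2[n:5][n:4][c:3](C(F)(F)F)[cH:9]2)c1`. N7 carries a phenyl ring with two fluorines and is double-bonded to C9, which holds one hydrogen. C9 is joined to C3, and C3 bears the trifluoromethyl group and the diazo unit of N4 and N5. As drawn, N5 carries the formal negative charge and N4 the positive one. On the right-hand side N7 and N5 are bonded: N7-N5 is the one new bond, and the product holds a five-membered ring of N7, N5, N4, C3 and C9, with the trifluoromethyl group on C3 and the difluorophenyl ring on N7. The step drawn here, read from left to right, is a ring closure of an alpha-diazoimine to a 1,2,3-triazole.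

Two things have to be known here. How high is the saddle point on the way to that bond, and how much does the number depend on the level at which it is taken? The saddle point and the minima on both sides were optimised at B3LYP-D3(BJ)/def2-SVP, and every other level here is a single point on those geometries. Unless something else is named, barriers are counted from the reactant at its lowest located minimum and given in electronic energy, in the gas phase, at B3LYP-D3(BJ)/def2-SVP. The calculation finds a barrier that comes to 6.3 kcal/mol in electronic energy above the reactant at its lowest located minimum at B3LYP-D3(BJ)/def2-SVP in the gas phase. Between the two ends stands a reaction energy of -18.5 kcal/mol in electronic energy between the reactant and the product, each at its lowest located minimum at B3LYP-D3(BJ)/def2-SVP in the gas phase.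

What does a change of basis set alone do? That check returns a barrier that comes to 6.1 kcal/mol in electronic energy above the reactant at its lowest located minimum at B3LYP-D3(BJ)/6-31G(d)//B3LYP-D3(BJ)/def2-SVP in the gas phase, along with a reaction energy of -19.2 kcal/mol in electronic energy between the reactant and the product, each at its lowest located minimum at B3LYP-D3(BJ)/6-31G(d)//B3LYP-D3(BJ)/def2-SVP in the gas phase. In electronic energy in the gas phase, the change from B3LYP-D3(BJ)/def2-SVP to B3LYP-D3(BJ)/6-31G(d)//B3LYP-D3(BJ)/def2-SVP moves the barrier, counted from the reactant at its lowest located minimum, by 0.2 kcal/mol: the two values count as about the same.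

And a change of functional? Next comes ωB97X-D/def2-SVP, which keeps the basis set of the geometry's level. There the step shows a barrier that comes to 8.0 kcal/mol in electronic energy above the reactant at its lowest located minimum at ωB97X-D/def2-SVP//B3LYP-D3(BJ)/def2-SVP in the gas phase and a reaction energy of -24.0 kcal/mol in electronic energy between the reactant and the product, each at its lowest located minimum at ωB97X-D/def2-SVP//B3LYP-D3(BJ)/def2-SVP in the gas phase. In electronic energy in the gas phase, the change from B3LYP-D3(BJ)/def2-SVP to ωB97X-D/def2-SVP//B3LYP-D3(BJ)/def2-SVP raises the barrier, counted from the reactant at its lowest located minimum, by 1.7 kcal/mol. Does the basis set matter under that functional? With ωB97X-D/6-311+G(d,p) the step has a barrier that comes to 8.8 kcal/mol in electronic energy above the reactant at its lowest located minimum at ωB97X-D/6-311+G(d,p)//B3LYP-D3(BJ)/def2-SVP in the gas phase and a reaction energy of -21.7 kcal/mol in electronic energy between the reactant and the product, each at its lowest located minimum at ωB97X-D/6-311+G(d,p)//B3LYP-D3(BJ)/def2-SVP in the gas phase. In electronic energy in the gas phase, the change from B3LYP-D3(BJ)/def2-SVP to ωB97X-D/6-311+G(d,p)//B3LYP-D3(BJ)/def2-SVP raises the barrier, counted from the reactant at its lowest located minimum, by 2.5 kcal/mol. A third basis set, in ωB97X-D/def2-TZVP, brings a barrier that comes to 9.4 kcal/mol in electronic energy above the reactant at its lowest located minimum at ωB97X-D/def2-TZVP//B3LYP-D3(BJ)/def2-SVP in the gas phase and a reaction energy of -21.8 kcal/mol in electronic energy between the reactant and the product, each at its lowest located minimum at ωB97X-D/def2-TZVP//B3LYP-D3(BJ)/def2-SVP in the gas phase. In electronic energy in the gas phase, the change from B3LYP-D3(BJ)/def2-SVP to ωB97X-D/def2-TZVP//B3LYP-D3(BJ)/def2-SVP raises the barrier, counted from the reactant at its lowest located minimum, by 3.1 kcal/mol.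

One functional remains: what does it make of this saddle point? Its single point carries a barrier that comes to 10.5 kcal/mol in electronic energy above the reactant at its lowest located minimum at M06-2X/6-311+G(d,p)//B3LYP-D3(BJ)/def2-SVP in the gas phase and a reaction energy of -20.4 kcal/mol in electronic energy between the reactant and the product, each at its lowest located minimum at M06-2X/6-311+G(d,p)//B3LYP-D3(BJ)/def2-SVP in the gas phase. In electronic energy in the gas phase, the change from B3LYP-D3(BJ)/def2-SVP to M06-2X/6-311+G(d,p)//B3LYP-D3(BJ)/def2-SVP raises the barrier, counted from the reactant at its lowest located minimum, by 4.2 kcal/mol.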